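`C[N+:3](=[CH2:4])[CH2-:7].C[C:1](C)=[CH2:9]`

Which bonds must you make and break among N3, C4, C7, C1 and C9? Here is the step: `C[N+:3](=[CH2:4])[CH2-:7].C[C:1](C)=[CH2:9]>>C[N:3]1[CH2:4][CH2:9][C:1](C)(C)[CH2:7]1`. The step drawn here, read from left to right, is a 1,3-dipolar cycloaddition of an azomethine ylide to an alkene. What do you have on the left? One molecule is the ylide `[CH2:4]=[N+:3]([CH2-:7])C`: N3 carries a methyl group and the positive charge, and it is double-bonded to the methylene carbon C4 and single-bonded to C7, a methylene carbon with the negative charge. The other is the alkene `[CH2:9]=[C:1](C)C`, where C1 bears two methyl groups and is double-bonded to the methylene carbon C9. What stands on the right? One neutral molecule, `C[N:3]1[CH2:4][CH2:9][C:1](C)(C)[CH2:7]1`, with a saturated ring of five atoms, one nitrogen and four carbons. Which bonds are new? C4-C9 forms, joining two methylene carbons, and C7-C1 forms, closing the ring. What is gone? C4-N3 drops to a single bond, and C9-C1 drops to a single bond. Each reaction energy is taken between the separate, relaxed molecules of the two sides; both levels are run on one set of geometries, from B3LYP-D3(BJ)/def2-SVP; all energies are electronic energies in the gas phase. The reaction energy of this step is -67.4 kcal/mol at B3LYP-D3(BJ)/def2-SVP, -59.6 kcal/mol at B3LYP-D3(BJ)/def2-TZVP; that is a shift of +7.8 kcal/mol. Over 449 counted steps of this class, the median shift is +6.7 kcal/mol, with eight of ten between +5.9 kcal/mol and +8.0 kcal/mol; among those counted, this step lies inside that span. For a further step in this class, add 6.7 kcal/mol to its reaction energy at B3LYP-D3(BJ)/def2-SVP to estimate the one at B3LYP-D3(BJ)/def2-TZVP, allowing 1.3 kcal/mol (how far the span above reaches from its median); it is the shift's spread that the margin measures: how near either level comes to the true value is another matter. Applied to this step, the rule turns -67.4 kcal/mol into -60.7 kcal/mol (plus 6.7 kcal/mol), where B3LYP-D3(BJ)/def2-TZVP gives -59.6 kcal/mol; the difference, 1.1 kcal/mol, is inside the margin. B3LYP-D3(BJ)/def2-TZVP puts this step's reaction energy too high: on the same geometries ωB97M-V/def2-TZVP gives -71.9 kcal/mol.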